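I have one picture in front of me: `COC(=O)[N-:5]/[N+:4](C)=[N:9]/C.C[C:3]#[C:8]Br>>COC(=O)[N:5]1[N:4](C)[N:9](C)[C:3](C)=[C:8]1Br`. The forecaster thought of an unusual three-nitrogen dipole as soon as it saw this. As drawn, from left to right, this step is a 1,3-dipolar cycloaddition of an azimine to an alkyne. Partner A is `C/[N:9]=[N+:4](\C)[N-:5]C(=O)OC`, which bears N4, N5 and N9, and partner B is `C[C:3]#[C:8]Br`, which bears C3 and C8.

I fix the structures before anything else. N5 carries the ester group and a negative charge. N4 carries a methyl group and a positive charge. N9 carries a methyl group and is double-bonded to N4. On the other molecule, C3 carries a methyl group and C8 carries the bromine. Two bonds must form: N9-C3 and N5-C8. C3-C8 is a triple bond on the left and a double bond on the right, and N9-N4 drops from a double bond to a single bond. N5, N4, N9, C3 and C8 make up the five-membered ring of the product.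

Now I follow the forecaster, one step at a time. The forecaster reasoned that the ester group would spread the negative charge of N5 and blunt that end. It argued that N9 would be the electrophilic end, attached to the cationic N4. On the alkyne, the methyl group was thought to push electron density onto C8. The forecaster expected the bromine to pull inductively at C8. It concluded that C8 would be the more electrophilic carbon and that C3 would be the more nucleophilic one. It reasoned that pairing N5 with C8 and N9 with C3 would match nucleophilic ends to electrophilic ends. It expected N5-C8 to be somewhat shorter than N9-C3 at the transition state. The forecaster judged that neither partner was strongly activated. It pictured a transition state near the middle of the path. The barrier came last in its thinking. The forecaster reasoned that an alkyne of this kind would give an electronic barrier of real weight. It assumed that turning two molecules into one would add an entropy cost in the free energy.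

That is the forecast. I leave it there and commit to an order: lengths, then bond orders, then charges, then energies.

How long is the first new bond at the saddle point? The optimised structure has N9-C3 measuring 2.20 Å at the transition state. The forecast of 2.35 Å for N9-C3 came out 0.15 Å too long, which counts as a hit.

The second new bond comes next. In the same structure I find N5-C8 measuring 2.22 Å. The forecast of 2.18 Å for N5-C8 came out 0.04 Å too short, which counts as a hit.

The finished ring brings N9-C3 measuring 1.40 Å at the product end of the path and N5-C8 measuring 1.44 Å.

Lengths are one gauge of progress, and I want a second one. By bond order is meant the Wiberg bond order in the IAO basis, by charge the IAO charge, at B3LYP-D3(BJ)/def2-SVP. The two new bonds carry a bond order of 0.31 for N9-C3 at the transition state and a bond order of 0.27 for N5-C8. The other three changing bonds stand at a bond order of 1.36 for N9-N4, a bond order of 2.42 for C3-C8 and a bond order of 1.26 for N4-N5, which is drawn single on both sides and changes only in its computed order. On average the two forming bonds stand at 27% of their change in bond order. At the transition state, N5-C8 and N9-C3 are about equally far along. I check the shape of the path next, and the path has a single stage.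

Where on that path does the saddle point stand? The blind forecast that the transition state would be central does not hold: the transition state is early.

How much charge crosses between the molecules? Partner A has given up 0.04 e of charge at the transition state, and partner B has taken up 0.04 e of charge at the transition state.

Energies remain, and I fix their ground before I use one. Barriers are counted from the separated molecules; unless something else is named they are given in free energy (harmonic, 1 M), in the gas phase, at PBE0-D3(BJ)/def2-TZVP//B3LYP-D3(BJ)/def2-SVP.

Which pairing of frontier orbitals lies closer? The gap from the HOMO of partner B to the LUMO of partner A at B3LYP-D3(BJ)/def2-SVP, 5.2 eV, is smaller than the gap from the HOMO of partner A to the LUMO of partner B at B3LYP-D3(BJ)/def2-SVP, 6.7 eV.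

What do the partners pay to reach the saddle point? The electronic distortion energy of partner B at B3LYP-D3(BJ)/def2-SVP in the gas phase, 13.8 kcal/mol, is larger than that of partner A, 8.7 kcal/mol. Against those costs stands an electronic interaction energy of -14.3 kcal/mol between the two distorted partners at the transition state at B3LYP-D3(BJ)/def2-SVP in the gas phase.

I look at the whole step once. The calculation gives a -50.1 kcal/mol reaction energy in free energy (harmonic, 1 M) between the separate, relaxed molecules of the two sides at PBE0-D3(BJ)/def2-TZVP//B3LYP-D3(BJ)/def2-SVP in the gas phase.

Now the climb. In the smaller basis the saddle point comes with a barrier of 8.1 kcal/mol in electronic energy above the separated molecules at B3LYP-D3(BJ)/def2-SVP in the gas phase.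

The last height is the one I came for: a barrier of 23.6 kcal/mol in free energy (harmonic, 1 M) above the separated molecules at PBE0-D3(BJ)/def2-TZVP//B3LYP-D3(BJ)/def2-SVP in the gas phase. The blind forecast of 29.0 kcal/mol for the barrier in free energy (harmonic, 1 M) above the separated molecules at PBE0-D3(BJ)/def2-TZVP//B3LYP-D3(BJ)/def2-SVP in the gas phase came out 5.4 kcal/mol too high.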